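`Cl[C:3]1=[CH:2]C[CH:9]=[CH:4]1.COC(OC)[CH:1]=[O:5]`

Read the drawing first. Chlorine sits on C3, an inner carbon of the diene in the five-membered ring, right next to the diene end C2. The other end, C9, carries only hydrogen and the ring methylene. In the aldehyde, the dimethoxymethyl group sits on C1, the carbon double-bonded to O5.

The step as drawn: `Cl[C:3]1=[CH:2]C[CH:9]=[CH:4]1.COC(OC)[CH:1]=[O:5]>>COC(OC)[C@@H:1]1[C@@H:9]2C[C@@H:2]([C:3](Cl)=[CH:4]2)[O:5]1`.

The step drawn here, read from left to right, is a hetero-Diels-Alder reaction of a diene with a heterodienophile.

Two bonds form, C9-C1 and C2-O5. C3-C2 drops to a single bond, C9-C4 drops to a single bond, C4-C3 rises to a double bond, and C1-O5 drops to a single bond. This path is the exo one, with the dimethoxymethyl group as reference, and the reacting atoms form a ring of six atoms.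

What would one guess from this alone? The forecaster reasoned that a carbonyl group would be a reluctant dienophile compared with an alkene. The forecaster argued that the five-membered ring would keep the diene ends close together, which should lower the barrier. The forecaster judged that the chlorine on C3 would change the diene's reactivity only modestly. The forecaster thought the acetal carbon would pull density from C1 and make it more electrophilic. On the energy of reaction, the forecaster reasoned that trading two pi bonds for two sigma bonds should release energy. The forecaster also reasoned that losing a strong carbon-oxygen double bond and closing a bridged bicycle should give part of that back.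

Time for energies: what follows is electronic energy at ωB97M-V/def2-TZVP on geometries from B3LYP-D3(BJ)/def2-SVP in the gas phase, with each barrier counted from the separated molecules, wherever nothing else is named.

For the climb to the saddle point, the calculation has a barrier that comes to 19.1 kcal/mol above the separated molecules, in electronic energy at ωB97M-V/def2-TZVP//B3LYP-D3(BJ)/def2-SVP in the gas phase.

The blind forecast of 27.0 kcal/mol for the barrier in electronic energy above the separated molecules at ωB97M-V/def2-TZVP//B3LYP-D3(BJ)/def2-SVP in the gas phase turned out 7.9 kcal/mol too high.

Now the level of theory. One set of structures, the saddle point and the minima on both sides as optimised at B3LYP-D3(BJ)/def2-SVP, gives a barrier in electronic energy above the separated molecules in the gas phase of 15.4 kcal/mol at B3LYP-D3(BJ)/def2-SVP, 14.3 kcal/mol at B3LYP-D3(BJ)/6-31G(d), 19.1 kcal/mol at M06-2X/6-311+G(d,p), 19.9 kcal/mol at ωB97X-D/6-311+G(d,p) and 19.1 kcal/mol at ωB97M-V/def2-TZVP.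

Taking the geometry's own level as the start, three shifts can be read off. For the first, going from B3LYP-D3(BJ)/def2-SVP to B3LYP-D3(BJ)/6-31G(d)//B3LYP-D3(BJ)/def2-SVP, in electronic energy in the gas phase, lowers the barrier, counted from the separated molecules, by 1.1 kcal/mol. For the second, going from B3LYP-D3(BJ)/def2-SVP to M06-2X/6-311+G(d,p)//B3LYP-D3(BJ)/def2-SVP, in electronic energy in the gas phase, raises the barrier, counted from the separated molecules, by 3.7 kcal/mol. And for the third, going from B3LYP-D3(BJ)/def2-SVP to ωB97X-D/6-311+G(d,p)//B3LYP-D3(BJ)/def2-SVP, in electronic energy in the gas phase, raises the barrier, counted from the separated molecules, by 4.5 kcal/mol.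

Continuum solvents come last. At B3LYP-D3(BJ)/def2-SVP, in electronic energy, a conductor-like polarizable continuum model of acetonitrile in place of the gas phase moves the barrier, counted from the separated molecules, by 0.3 kcal/mol: the two values count as about the same. In its other treatment, at B3LYP-D3(BJ)/def2-SVP, in electronic energy, the SMD (solvation model based on density) continuum model of acetonitrile in place of the gas phase moves the barrier, counted from the separated molecules, by 0.4 kcal/mol: the two values count as about the same.

A second solvent gets the same pair of treatments. At B3LYP-D3(BJ)/def2-SVP, in electronic energy, a conductor-like polarizable continuum model of toluene in place of the gas phase moves the barrier, counted from the separated molecules, by 0.1 kcal/mol: the two values count as about the same. In the second one, at B3LYP-D3(BJ)/def2-SVP, in electronic energy, the SMD (solvation model based on density) continuum model of toluene in place of the gas phase moves the barrier, counted from the separated molecules, by 0.9 kcal/mol: the two values count as about the same.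

So to where the step leads, the bridged product with O5 in its new ring. The path ends in a -10.0 kcal/mol reaction energy between the minima at the two ends of the path, in electronic energy at ωB97M-V/def2-TZVP//B3LYP-D3(BJ)/def2-SVP in the gas phase. The geometry's own level has a -5.9 kcal/mol reaction energy between the minima at the two ends of the path, in electronic energy at B3LYP-D3(BJ)/def2-SVP in the gas phase. The calculation also gives a -15.4 kcal/mol reaction energy between the separate, relaxed molecules of the two sides, in electronic energy at ωB97M-V/def2-TZVP//B3LYP-D3(BJ)/def2-SVP in the gas phase.

The blind forecast of -14.0 kcal/mol for the reaction energy in electronic energy between the separate, relaxed molecules of the two sides at ωB97M-V/def2-TZVP//B3LYP-D3(BJ)/def2-SVP in the gas phase turned out 1.4 kcal/mol too high, which counts as a hit.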